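The one bond that has to break in `C[C:7]1(C)[O:2][CH:5]=[C:6]1c1ncco1>>C[C:7](C)=[C:6](c1ncco1)[CH:5]=[O:2]` is O2-C7, and no two atoms that start apart become bonded. The reactant holds a four-membered ring of one oxygen and three carbons, with a carbon-carbon double bond inside it. In that ring, O2 is joined to C5 and C7, C5 is double-bonded to C6, and C6 is joined to C7. C7 is the saturated ring carbon and carries two methyl groups. C5 carries one hydrogen. C6 carries an oxazole ring, attached through the carbon that stands between the oxygen and the nitrogen of the oxazole. This oxazole ring is the one group on the alkene of the reactant, and the two methyl groups stand on the neighbouring ring carbon. As O2-C7 breaks, the four-membered ring opens to an open-chain product. In the same step, O2-C5 rises to a double bond, and C5 is now an aldehyde carbon. C5-C6 drops to a single bond. C6-C7 rises to a double bond, and C7 is now an alkene carbon. This reaction's class has a card (a summary in numbers, counted over reactions of one class), which rests on 58 reactions of our own computing; each is, as drawn, a four-electron ring opening of a 2H-oxete; these reactions all start from 2H-oxete, 3-methyl-2H-oxete, or a 2,2-dimethyl-2H-oxete with a group at position 3. Electronic energies throughout, at ωB97M-V/def2-TZVP//B3LYP-D3(BJ)/def2-SVP in the gas phase; barriers are measured from the minimum at the reactant end of the path. From 25.6 kcal/mol to 30.1 kcal/mol run the middle eight tenths of the card's barriers; the median of all is 27.9 kcal/mol. With each member left out in turn, the median of the others misses its barrier by 1.4 kcal/mol on the mean and comes within two kcal/mol for 76% of them. For this reaction, left out of the count, the card says 28.0 kcal/mol. This reaction's barrier from the calculation itself is 26.0 kcal/mol. This reaction's barrier falls inside the span of eight of ten of the card's barriers. By 2.0 kcal/mol the estimate is too high: a miss larger than the card's mean error, 1.4 kcal/mol. At the saddle point, eight of ten of the card's reactions show O2-C7 at 2.06 Å to 2.12 Å; estimate 2.09 Å, calculation 2.11 Å.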